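In `CO[C:11]1=[CH:3][C@H:2]2[CH:9]=[C:10](C(F)(F)F)[C@@H:6]1[C:7](=O)[O:8]2>>O=[C:7]=[O:8].CO[c:11]1[cH:6][c:10](C(F)(F)F)[cH:9][cH:2][cH:3]1`, which bonds have to be made, which have to be broken, and what is each molecule?

Two bonds have to be broken, C6-C7 and C2-O8, and the list of new bonds between previously unbonded atoms is empty. The step drawn here, read from left to right, is a retro-Diels-Alder loss of carbon dioxide from the bicyclic adduct of a 2-pyrone and an alkyne.

Take the left side. The single reactant is a bicyclic lactone in which the bridgehead carbons C2 and C6 are joined by three bridges of two atoms each. One bridge is C3 and C11, linked by a double bond. Another is C9 and C10, also linked by a double bond. The third is the ester bridge: C7 carries a carbonyl oxygen and is bonded to C6 and to O8, and O8 is bonded to C2. C11 bears a methoxy group and C10 a trifluoromethyl group, while C2, C3, C6 and C9 each bear one hydrogen.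

The right side holds two molecules. One is carbon dioxide, made up of C7, O8 and the carbonyl oxygen. The other is a benzene ring of C2, C3, C11, C6, C10 and C9, with the methoxy group on C11, the trifluoromethyl group on C10, and C6 between those two carbons.

O8-C7 rises to a double bond. C6-C10, C6-C11, C9-C2 and C2-C3, each single on the left, gain double-bond character in the benzene ring. C10-C9 and C11-C3, each double on the left, become bonds of that same ring.

The energies are electronic, in the gas phase; each reaction energy is taken between the separate, relaxed molecules of the two sides; the geometries come from B3LYP-D3(BJ)/def2-SVP and stay the same at both levels. For this step the calculation gives a reaction energy of -51.7 kcal/mol at B3LYP/def2-SVP and of -46.3 kcal/mol at B3LYP-D3(BJ)/def2-SVP, a shift of +5.4 kcal/mol. Within the class, over 367 counted steps, the shift has a median of +5.7 kcal/mol, eight of ten from +5.4 kcal/mol to +6.4 kcal/mol; this step, one of those counted, lies at the lower end of that span. Given a further step of the class, add 5.7 kcal/mol to its reaction energy at B3LYP/def2-SVP to estimate the one at B3LYP-D3(BJ)/def2-SVP; the margin is 0.7 kcal/mol (how far the span above reaches from its median); it is the shift's spread that the margin measures: how near either level comes to the true value is another matter. For this step the rule yields -51.7 kcal/mol plus 5.7 kcal/mol, that is -46.0 kcal/mol, against -46.3 kcal/mol at B3LYP-D3(BJ)/def2-SVP; the difference, 0.3 kcal/mol, is inside the margin.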